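The forecaster thought at once of a single ring-closing addition, and it expected the nitrogen-bearing three-atom unit to add across the triple bond in one go. On the page the two starting materials are `C[N-][N+]#CC(F)(F)F` and `C#CC(=O)N(C)C`, and the product is `CN(C)C(=O)c1cc(C(F)(F)F)nn1C`. The labelled drawing of the whole change is `C[N-:6][N+:3]#[C:5]C(F)(F)F.CN(C)C(=O)[C:8]#[CH:9]>>CN(C)C(=O)[c:8]1[n:6](C)[n:3][c:5](C(F)(F)F)[cH:9]1`. Reading it off, C5-C9 forms and N6-C8 forms, so a five-membered ring with two adjacent nitrogens closes. C5 carries the trifluoromethyl group, N6 carries a methyl group, C8 carries the dimethylamide carbonyl, and C9 carries only a hydrogen.

On the barrier, the forecaster reasoned that both molecules belong to reactive families, so the climb should be small. It reasoned further that the trifluoromethyl group and the amide would each pull down the empty orbital of its own molecule. The forecaster judged that two such molecules would be an imperfect pairing, and it expected this to keep the barrier from vanishing.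

On the geometry, the forecaster pictured C5 as the electrophilic and accessible end of the three-atom unit. It thought of C9 as the open end of the alkyne, so this pair was expected to come closest. The forecaster argued that N6 would have to reach the carbon that bears the dimethylamide group, and it assumed that the nitrogen would be reluctant to engage that inner carbon. That contact was therefore expected to stay the longer one. The forecaster reasoned that both contacts would still be much longer than the finished ring bonds, and that the two molecules would be only slightly bent. It inferred that the gain from the finished ring would arrive only after closure, so the saddle point should look like the starting materials.

Now to what the calculation has to say. For naming, partner A is `C[N-:6][N+:3]#[C:5]C(F)(F)F`, which bears N3, C5 and N6, and partner B is `[CH:9]#[C:8]C(=O)N(C)C`, which bears C8 and C9. The reacting atoms form a ring of five atoms at the saddle point, and the path runs in one stage.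

The geometry comes up as the opening question. The optimised saddle point has a C5-C9 distance of 2.25 Å at the transition state, against a C5-C9 distance of 1.41 Å at the product end of the path. For this carbon-carbon contact, the blind forecast of 2.20 Å for C5-C9 at the transition state came out 0.05 Å too short, which counts as a hit. The nitrogen end of the ring shows an N6-C8 distance of 2.60 Å, and in the finished ring there is an N6-C8 distance of 1.37 Å at the product end of the path. The blind forecast of 2.45 Å for N6-C8 at the transition state came out 0.15 Å too short, which counts as a hit. As to the sequence, along the path N6-C8 lags behind C5-C9.

How much bonding is there at that point? A word on definitions: bond orders are Wiberg bond orders in the IAO basis and charges are IAO charges, at B3LYP-D3(BJ)/def2-SVP. In the computed structure one finds C5-C9 with a bond order of 0.25 at the transition state and N6-C8 with a bond order of 0.13. The alkyne is still recognisable, with C9-C8 with a bond order of 2.60. Counted as progress, the two forming bonds have made 14% of their change in bond order on average. Concerning where the saddle point lies along the way, the blind forecast that the transition state would be early holds: the transition state is early.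

Electrons move between the two molecules as well: partner A has given up 0.07 e of charge at the transition state. On the orbital side, the gap from the HOMO of partner B to the LUMO of partner A at B3LYP-D3(BJ)/def2-SVP, 5.4 eV, is smaller than the gap from the HOMO of partner A to the LUMO of partner B at B3LYP-D3(BJ)/def2-SVP, 6.1 eV.

That leaves the energies, and here the convention matters: barriers are counted from the separated molecules; unless something else is named they are given in electronic energy, in the gas phase, at ωB97M-V/def2-TZVP//B3LYP-D3(BJ)/def2-SVP. Bending the two molecules into their saddle-point shapes has a price, and the electronic distortion energy of partner B at B3LYP-D3(BJ)/def2-SVP in the gas phase, 3.6 kcal/mol, is smaller than that of partner A, 8.6 kcal/mol. Set against that cost is an electronic interaction energy of -14.7 kcal/mol between the two distorted partners at the transition state at B3LYP-D3(BJ)/def2-SVP in the gas phase. The product side lies at a reaction energy of -120.6 kcal/mol in electronic energy between the separate, relaxed molecules of the two sides at ωB97M-V/def2-TZVP//B3LYP-D3(BJ)/def2-SVP in the gas phase. A polar surrounding also has its say: going from the gas phase to the SMD (solvation model based on density) continuum model of acetonitrile at B3LYP-D3(BJ)/def2-SVP, in electronic energy, raises the barrier, counted from the separated molecules, by 3.4 kcal/mol. The height of the climb depends on the method used, with a 2.6 kcal/mol barrier in electronic energy above the separated molecules at M06-2X/6-311+G(d,p)//B3LYP-D3(BJ)/def2-SVP in the gas phase as one example. The reference method arrives at a 3.1 kcal/mol barrier in electronic energy above the separated molecules at ωB97M-V/def2-TZVP//B3LYP-D3(BJ)/def2-SVP in the gas phase. Regarding that height, the blind forecast of 13.0 kcal/mol for the barrier in electronic energy above the separated molecules at ωB97M-V/def2-TZVP//B3LYP-D3(BJ)/def2-SVP in the gas phase came out 9.9 kcal/mol too high.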